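The structures as drawn come first. Partner A is `COC(=O)[C:4](C#N)=[N+:1]=[N-:2]`, which bears N1, N2 and C4, and partner B is `[CH2:5]=[CH:3][N+](=O)[O-]`, which bears C3 and C5. In partner A, C4 carries an ester group and a cyano group and is joined to N1, which is joined in turn to the terminal N2. In partner B, C3 carries the nitro group, and C5 is an unsubstituted methylene end.

Which bonds have to change? C4-C5 forms and N2-C3 forms. The product is a five-membered ring holding two nitrogen atoms, and it keeps the nitrogen-nitrogen double bond inside.

What would one expect from these groups? The forecaster reasoned that the ester and cyano groups pull density out of partner A. It reasoned that C4 should therefore be electrophilic and that N2 should be only weakly nucleophilic, but this mistakes the polarity of a diazo compound, whose nucleophilic end is the carbon. The forecaster thought that the nitro group leaves partner B depleted as well, and it mistakenly thought that C5 keeps the greater share of the occupied pi density, when in fact the nitro group makes C5 the electron-poor, electrophilic end. With no good frontier pairing between two such partners, the climb was expected to exceed that of a matched pair. The forecaster judged the contact of C4 with C5 to be the best one available, so it expected that bond to be the shorter and the further along. N2 and C3 were thought to have nothing much to offer each other, so their bond was expected to stay long.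

How does the saddle point look? The reacting atoms form a ring of five atoms there, and the optimised structure has 2.12 Å for C4-C5 and 2.20 Å for N2-C3 at the transition state. On the carbon-carbon distance, the forecast of 2.15 Å for C4-C5 was 0.03 Å too long, which counts as a hit. The forecast of 2.60 Å for N2-C3 was 0.40 Å too long.

How far has each bond come? For what follows, by bond order is meant the Wiberg bond order in the IAO basis, by charge the IAO charge, at B3LYP-D3(BJ)/def2-SVP. C4-C5 stands at 43% of its change in bond order at the transition state, and N2-C3 stands at 34% of its change in bond order. As to which of the two has gone further, the blind forecast that C4-C5 would be further along than N2-C3 at the transition state has the numbers leaning in its favour: they put C4-C5 ahead, though not by enough on every measure for a firm call.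

Where between the two ends does this point lie? The saddle point is early, and the path runs in one stage.

How high is the climb? A word on conventions: energies are given in electronic energy at ωB97M-V/def2-TZVP//B3LYP-D3(BJ)/def2-SVP in the gas phase, unless something else is named, and a barrier is counted from the complex of the two partners. The calculation finds a barrier in electronic energy above the complex of the two partners at ωB97M-V/def2-TZVP//B3LYP-D3(BJ)/def2-SVP in the gas phase that comes to 25.8 kcal/mol. Set against this value, the blind forecast of 22.0 kcal/mol for the barrier in electronic energy above the complex of the two partners at ωB97M-V/def2-TZVP//B3LYP-D3(BJ)/def2-SVP in the gas phase was 3.8 kcal/mol too low.

Where does the step end? The ring closure comes with a reaction energy in electronic energy between the minima at the two ends of the path at ωB97M-V/def2-TZVP//B3LYP-D3(BJ)/def2-SVP in the gas phase that comes to -17.2 kcal/mol.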